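Start with the groups on the reacting carbons of the two ketenes. The parent ketene, `O=[C:3]=[CH2:5]`, has two hydrogens on its terminal carbon C5, and its central carbon C3 is bonded to oxygen. The second ketene, `CC(C)(C)[CH:4]=[C:1]=O`, has a tert-butyl group and one hydrogen on its terminal carbon C4, and its central carbon C1 is likewise bonded to oxygen. The product side is one molecule, `CC(C)(C)[C@H:4]1[C:3](=O)[CH2:5][C:1]1=O`.

The step drawn here, read from left to right, is a [2+2] cycloaddition of two ketenes to a cyclobutane-1,3-dione.

Reading the labels across the arrow, two bonds form, and each joins the terminal carbon of one ketene to the central carbon of the other. C5-C1 forms between the methylene end of the parent ketene and the central carbon of the tert-butyl ketene. C3-C4 forms between the central carbon of the parent ketene and the carbon that bears the tert-butyl group. Each ketene also gives up its carbon-carbon double bond: C5-C3 drops to a single bond, and C4-C1 drops to a single bond. The product has a four-membered ring made of carbon atoms alone. In that ring, C4 and its tert-butyl group stand between C1 and C3, and C5 links the same two carbons as a methylene group.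

A reaction energy here is the product side's energy less the reactant side's, taken between the separate, relaxed molecules of the two sides; geometries, harmonic frequencies and energies are all computed at B3LYP-D3(BJ)/def2-SVP in the gas phase; in this class two molecules become one. This step has an electronic reaction energy of -29.0 kcal/mol; with zero-point energy it stands at -24.7 kcal/mol: a correction of +4.3 kcal/mol. Every vibration keeps some energy even at absolute zero, its zero-point energy; two molecules end as one, so free motion has turned into further vibrations, and the product side holds more zero-point energy. For the 22,029 computed steps of whatever class in which two molecules become one, the largest with 28 non-hydrogen atoms, the median of the corrections is +4.5 kcal/mol and four in five fall between +3.4 kcal/mol and +5.6 kcal/mol; without a class to go by, the estimate is the electronic reaction energy plus 4.5 kcal/mol, give or take 1.1 kcal/mol. That count is mostly of cycloadditions, though, and a whole class of any kind can lie outside its margin. In this class by itself 52 steps are counted: a median correction of +3.4 kcal/mol, with four in five from +3.2 kcal/mol to +3.7 kcal/mol; the step told here stands over that range. On a further step of the class the estimate of the reaction energy with zero-point energy is its electronic reaction energy plus 3.4 kcal/mol, give or take 0.3 kcal/mol, that range's farthest reach from its median; a margin here is on the correction alone, not on the reaction energy's own accuracy. The coarser rule, worked on this step, gives -24.5 kcal/mol where the calculation has -24.7 kcal/mol: 0.2 kcal/mol apart, inside the coarser rule's margin of 1.1 kcal/mol. By the class's median, -29.0 kcal/mol plus 3.4 kcal/mol, the estimate for this step is -25.6 kcal/mol: a gap of 0.9 kcal/mol to the computed -24.7 kcal/mol, outside the class's margin of 0.3 kcal/mol; on this step the rule by the count of molecules is the closer of the two.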